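How far along its path does the saddle point of this step lie, and does this step go with the others of its class?

Good question, and we take it from the drawing. Look at which groups sit on the reacting atoms in the reaction as drawn: `C[C@@:7]1(c2ccoc2)[CH2:2][O:1][C:5]1=O>>C[C:7](c1ccoc1)=[C:5]=O.[CH2:2]=[O:1]`. On the left stands one molecule, on the right two. C7 bears a methyl group and a furan ring, and the furan is attached through a ring carbon that has no bond to the furan oxygen. Those two substituents are all that C7 carries besides its links to C2 and C5. C2 is a methylene end: it bears two hydrogens and is otherwise bonded only to C7 and O1. O1 carries no substituent; it is simply the oxygen between C2 and C5. C5 carries the carbonyl oxygen, which has no label and stays on C5 on both sides of the arrow.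

As drawn, from left to right, this step is a [2+2] cycloreversion of a beta-lactone to a ketene and a carbonyl compound.

Now walk round the reactant. C7, C2, O1 and C5 are joined in that order and C5 links back to C7, so the reactant holds a four-membered ring, with the furan as a second ring attached at C7. In the drawn reactant C7 is a stereocentre, with four different neighbours. C7-C2 breaks. O1-C5 breaks. These are opposite sides of the ring, and they share no atom. The other two sides stay linked: C7-C5 rises to a double bond, and C2-O1 rises to a double bond. No bond forms between atoms that were apart in the reactant.

Read the products off that. C7 and C5 leave with the methyl group, the furan ring and the carbonyl oxygen as the ketene `C[C:7](=[C:5]=O)c1ccoc1`, in which C5 has double bonds to C7 and to its oxygen. C7 is no stereocentre there, having three neighbours. C2 and O1 leave as formaldehyde, `C=O`, the carbonyl compound of the class, made up of the methylene carbon, its two hydrogens and its oxygen. The furan ring keeps all its atoms, and none of its bonds stands among those that change.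

At B3LYP-D3(BJ)/def2-SVP in the gas phase: electronic energies, counted from the minimum at the reactant end of the path; a bond's progress is the share made of its change in Wiberg bond order between the path's two ends. 57.5 kcal/mol up to the saddle point, +31.5 kcal/mol from end to end of the path. The saddle point has C7-C2 at 2.35 Å (bond order 0.29) and O1-C5 at 1.84 Å (bond order 0.39). At the saddle point the two breaking bonds have come 67% of their way on the mean; its class, 143 steps computed alike, has a median of 62%, with eight of ten from 55% to 68%: this step lies at the upper edge of that span, within a point of its end. Up to a reaction energy of +25.4 kcal/mol, their median, these steps make up the less uphill half, with saddle points at a median of 57%; the other half at 65%: in this class the bonds have come less far at the saddle points of the less uphill steps; this step is of the more uphill half. Three classes computed alike, in the order of their median reaction energies, each with that median and with the median of how far the bonds have come at its saddle points: a 1,3-dipolar cycloaddition of a nitrile oxide to an alkyne, 118 steps: -76.2 kcal/mol, 18%; a [2+2] cycloaddition of a ketene with a carbonyl compound to a beta-lactone, 342 steps: -30.7 kcal/mol, 34%; this step's class, 143 steps: +25.4 kcal/mol, 62%. Eight of ten or more of the steps of this step's class keep within 7 points of its median; allow for as much on a next step of the class; less far the less uphill that next step is.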